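Both partners carry their substituents directly on reacting atoms. In `Cl[C:8]#[N+:9][N-:5]c1ccccc1` a chlorine sits on the carbon terminus C8 and a phenyl ring on the nitrogen terminus N5, with N9 between the two. In `O=[N+]([O-])[CH:4]=[CH2:7]` the nitro group stands on C4, while C7 is an unsubstituted methylene end. The three-atom unit C8, N9, N5 can add across the two alkene carbons in two orientations, and each orientation closes a five-membered ring in the drawn product.

The two orientations go by the position of the nitro-bearing carbon. On the substituted carbon at nitrogen path, `Cl[C:8]#[N+:9][N-:5]c1ccccc1.O=[N+]([O-])[CH:4]=[CH2:7]>>O=[N+]([O-])[C@@H:4]1[N:5](c2ccccc2)[N:9]=[C:8](Cl)[CH2:7]1`, the new bonds are C8-C7 and N5-C4, giving `O=[N+]([O-])[C@H]1CC(Cl)=NN1c1ccccc1`. On the substituted carbon at carbon path, `Cl[C:8]#[N+:9][N-:5]c1ccccc1.O=[N+]([O-])[CH:4]=[CH2:7]>>O=[N+]([O-])[C@H:4]1[C:8](Cl)=[N:9][N:5](c2ccccc2)[CH2:7]1`, the new bonds are C8-C4 and N5-C7, giving `O=[N+]([O-])[C@@H]1CN(c2ccccc2)N=C1Cl`. The nitro group thus ends up next to the phenyl-bearing nitrogen in one product and next to the chlorine-bearing carbon in the other.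

The forecaster reasoned that the filled frontier orbital of the three-atom partner would interact chiefly with the empty orbital of the nitroalkene. It thought that the filled orbital would be largest at C8, and that the lobe at N5 would be spread onto the phenyl ring. The forecaster pictured the empty orbital of the alkene as weighted toward C7. Pairing the large lobes should then join C8 to C7 and leave N5 for C4. The forecaster expected that the substituted carbon at nitrogen path would have the lower barrier. The forecaster judged that the mismatch of lobes on the rival path should separate the two barriers by a moderate amount.

A convention is needed before any energy is quoted: unless something else is named, an energy here is an electronic energy at ωB97M-V/def2-TZVP on geometries from B3LYP-D3(BJ)/def2-SVP in the gas phase, and a barrier is counted from the separated molecules. On the ranking of the two barriers, the blind forecast that the substituted carbon at nitrogen path would have the lower barrier holds: the barrier in electronic energy above the separated molecules at ωB97M-V/def2-TZVP//B3LYP-D3(BJ)/def2-SVP in the gas phase on the substituted carbon at nitrogen path, -3.5 kcal/mol, is lower than that on the substituted carbon at carbon path, -0.5 kcal/mol. The blind forecast of 2.5 kcal/mol for the gap by which the substituted carbon at nitrogen path would lie below the other, both barriers taken in electronic energy above the separated molecules at ωB97M-V/def2-TZVP//B3LYP-D3(BJ)/def2-SVP in the gas phase, came out 0.5 kcal/mol too small, which counts as a hit.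

The geometries of the two saddle points come next. The optimised structure has lengths of 2.44 Å for C8-C7 and 2.74 Å for N5-C4 at the transition state of the substituted carbon at nitrogen path. For the other orientation the calculation finds lengths of 2.38 Å for C8-C4 and 2.38 Å for N5-C7 at the transition state of the substituted carbon at carbon path, and there the reacting atoms form a ring of five atoms.

How far the bonds have come needs a definition: by bond order is meant the Wiberg bond order in the IAO basis, at B3LYP-D3(BJ)/def2-SVP. Regarding the position of the saddle points along the reaction, the transition state is early in both paths. Set side by side, the mean share of their change in bond order that the two forming bonds have made at the transition state of the substituted carbon at nitrogen path, 10%, is smaller than that at the transition state of the substituted carbon at carbon path, 19%. As to the balance between the two new bonds, N5-C7 and C8-C4 are about equally far along at the transition state of the substituted carbon at carbon path. The single index that describes this balance differs between the orientations: the synchronicity at the transition state of the substituted carbon at carbon path, 0.96, is larger than that at the transition state of the substituted carbon at nitrogen path, 0.59.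

The products can also be set against each other: the reaction energy in electronic energy between the separate, relaxed molecules of the two sides at ωB97M-V/def2-TZVP//B3LYP-D3(BJ)/def2-SVP in the gas phase on the substituted carbon at nitrogen path, -78.1 kcal/mol, is lower than that on the substituted carbon at carbon path, -73.3 kcal/mol. At the level used for the geometries themselves, the barrier in electronic energy above the separated molecules at B3LYP-D3(BJ)/def2-SVP in the gas phase on the substituted carbon at carbon path, -4.5 kcal/mol, is higher than that on the substituted carbon at nitrogen path, -8.3 kcal/mol.

What is established is a comparison of two computed saddle points from one common zero. In terms of that comparison, the barrier in electronic energy above the separated molecules at ωB97M-V/def2-TZVP//B3LYP-D3(BJ)/def2-SVP in the gas phase of the substituted carbon at nitrogen path lies 3.0 kcal/mol below that of the substituted carbon at carbon path. Within these limits, the substituted carbon at nitrogen path is favoured over the substituted carbon at carbon path, of the paths computed.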